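Shown `COC(=O)[C:7]1=[C:8](C#N)[C@@H:1]2O[C@H:3]1[CH:9]=[CH:5]2>>COC(=O)[c:7]1[c:8](C#N)[cH:1]o[cH:3]1.[CH:5]#[CH:9]`, the forecaster thought of the two sides of the bicycle as near mirror images. As drawn, from left to right, this step is a retro-Diels-Alder loss of an alkyne from a 7-oxanorbornadiene to a furan.

What has to be known at the outset is what the drawing itself holds. The bridgeheads C1 and C3 are joined by three bridges: an oxygen atom, the pair C7 and C8, and the pair C5 and C9. The ester group stands on C7 and the cyano group on C8, while C5 and C9 carry only hydrogen. Both C1-C5 and C3-C9 break. C9-C5 rises to a triple bond, and the two carbons leave as the alkyne. C1, C8, C7, C3 and the oxygen atom remain as the five-membered ring of the furan.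

What should this cost? The forecaster reasoned that the ester and cyano groups would act mainly through the furan taking shape. It expected a barrier in the range for losing an alkyne from such a bicycle. The forecaster argued that this range should lie above the one for losing an activated alkene because the departing fragment would be unstabilized.

What lengths should the two breaking bonds reach at the saddle point? The forecaster assumed that the two sides would differ by a small amount. The bond nearer the cyano group should be slightly the shorter one. And where on the path should the saddle point lie? The forecaster concluded that it would come early because the step would run downhill and the ring would already hold the furan framework.

Now the calculation, and a sceptic's plainest question: is there one saddle point linking the two ends? The search locates one with a single imaginary frequency of 568i cm-1, and the path runs in one stage. What moves in that mode? C1-C5 makes up 49% of the stretching of the two breaking bonds in the imaginary mode, while C3-C9 makes up 51% of the stretching of the two breaking bonds in the imaginary mode.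

Next, the lengths, one bond at a time. The optimised structures have C1-C5 at 1.55 Å at the reactant end of the path and C1-C5 at 2.17 Å at the transition state. On this distance, the forecast of 2.20 Å for C1-C5 came out 0.03 Å too long, which counts as a hit. The other breaking bond appears with C3-C9 at 1.55 Å at the reactant end of the path and C3-C9 at 2.13 Å at the transition state. The forecast of 2.24 Å for C3-C9 came out 0.11 Å too long, which counts as a hit.

How much bonding remains across the two stretched bonds? The measure needs defining: charges are IAO charges and bond orders are Wiberg bond orders in the IAO basis, at B3LYP-D3(BJ)/def2-SVP. The bond order of C1-C5 at the transition state, 0.38, and that of C3-C9, 0.39, are about the same. And the bonds of the ring that stays? The saddle point has C1-C8 with a bond order of 1.26 at the transition state and C7-C3 with a bond order of 1.27, with C8-C7 with a bond order of 1.40 between them. The departing pair is joined by C9-C5 with a bond order of 2.49.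

Does charge shift on the way to the saddle point? The bridgehead next to the cyano-bearing carbon has 0.09 e on C1 at the reactant end of the path and 0.07 e on C1 at the transition state. The other bridgehead has 0.08 e on C3 at the reactant end of the path and 0.08 e on C3 at the transition state. The departing carbons show -0.15 e on C9 at the reactant end of the path and -0.20 e on C9 at the transition state, and -0.16 e on C5 at the reactant end of the path and -0.21 e on C5 at the transition state.

Only now can energies be weighed, and their terms have to be fixed beforehand: what follows is free energy (low modes after Grimme, 1 atm) at ωB97X-D/def2-TZVP on geometries from B3LYP-D3(BJ)/def2-SVP in the gas phase wherever nothing else is named, with each barrier counted from the minimum at the reactant end of the path. Where do the two ends of the step stand? The calculation puts them at a reaction energy of 6.0 kcal/mol in free energy (low modes after Grimme, 1 atm) between the minima at the two ends of the path at ωB97X-D/def2-TZVP//B3LYP-D3(BJ)/def2-SVP in the gas phase. The forecaster's guess that the step would run downhill does not hold between these minima at this level. And how high is the climb between them? The answer is a barrier in free energy (low modes after Grimme, 1 atm) above the minimum at the reactant end of the path at ωB97X-D/def2-TZVP//B3LYP-D3(BJ)/def2-SVP in the gas phase that comes to 38.6 kcal/mol. The blind forecast of 33.0 kcal/mol for the barrier in free energy (low modes after Grimme, 1 atm) above the minimum at the reactant end of the path at ωB97X-D/def2-TZVP//B3LYP-D3(BJ)/def2-SVP in the gas phase came out 5.6 kcal/mol too low.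

One question remains: how far has the step come at its saddle point? C1-C5 stands at 61% of its change in bond order at the transition state, and C3-C9 stands at 59% of its change in bond order. On average the two breaking bonds stand at 60% of their change in bond order, with a synchronicity of 0.99 at the transition state. At the transition state, C1-C5 and C3-C9 are about equally far along, and along the path C1-C5 and C3-C9 change together. The blind forecast that the transition state would be early does not hold: the transition state is central.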